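I begin with what is drawn: `c1(cc2c(cc1)N=C(O[C@]2(C)C[CH:2]=[CH2:9])S)-c1cc(Cl)ccc1.C1([C:7]#[N+:8][O-:6])CCCCC1>>c1(-c2cccc(Cl)c2)ccc2c([C@@](C[C@H:2]3[O:6][N:8]=[C:7]([CH2:9]3)C3CCCCC3)(OC(S)=N2)C)c1`. On the left stand two molecules. In the substrate, C2 and C9 are the alkene carbons at the tip of the side chain, and C9 is the terminal methylene. A methylene links C2 to the ring carbon that also bears the methyl group. In the cyclohexyl nitrile oxide, C7 bears the cyclohexyl ring, N8 the formal plus charge and O6 the formal minus charge. On the right, I see two new bonds: C9-C7 forms and C2-O6 forms. C9-C2 becomes single. C7-N8 is triple on the left and double on the right. The product has gained a five-membered ring. In kind, the step is a cycloaddition of a nitrile oxide to a terminal alkene.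

I take the forecast before any number. The forecaster had the drawings, the changing bonds, the method and the questions, but no number. The forecaster reasoned that neither partner would get much polar help. It reasoned that the cost would come mainly from bending the dipole and distorting the alkene. It judged that the ring system should have little electronic effect because a methylene spacer would keep it remote from C2. The forecaster assumed that the large ring framework would stabilise the partners in their initial arrangement. It expected part of that stabilisation to be lost at the transition state, and that should add to the barrier. On the lengths, the forecaster expected C9-C7 to be the shorter of the two new bonds at the transition state. It thought that C7 would have the larger orbital coefficient and that carbon-carbon overlap would be favoured. It reasoned that the oxygen end would bond at longer range and that the alkyl chain on C2 would hold that bond back.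

I turn to the calculation now. The origin of the structures and energies is OrbMol v2, which is a neural network potential. The potential aims to copy ωB97M-V with def2-TZVPD. A small network taught on related steps at the potential's target DFT level corrected both geometries and energies. Energies are gas-phase electronic energy, measured from the partners' complex.

How high is the step? I get a barrier that comes to 21.9 kcal/mol. The blind guess of 16.0 kcal/mol for the barrier lay 5.9 kcal/mol too low. The balance of the step is a -40.0 kcal/mol reaction energy between the path's two minima. The start is one located arrangement of the partners, in one conformer, which need not be the lowest.

Next I look at the bonds at the saddle point. GFN2-xTB yielded charges and Wiberg bond orders. The alkene carbons show a C9-C2 bond order of 1.69 at the transition state. On the cyclohexyl nitrile oxide I read a C7-N8 bond order of 2.11 and an N8-O6 bond order of 1.35. The two new bonds carry a C9-C7 bond order of 0.27 and a C2-O6 bond order of 0.19.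

Now the lengths. On the product side I note C9-C7 measuring 1.50 Å in the path's last minimum and C2-O6 measuring 1.45 Å at the path's product end. The carbon-carbon bond comes up now: the saddle point shows C9-C7 measuring 2.15 Å at the saddle point. The forecast of 2.23 Å for C9-C7 was 0.08 Å too long. I move to the carbon-oxygen bond, where the optimised structure shows a C2-O6 separation of 2.31 Å in the transition structure. The forecast of 2.42 Å for C2-O6 lay 0.11 Å too long.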